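What has to be known about `N#CCC1(CC#N)CC(=[S:2])C1.C[C:9](=[O:7])[O:5][OH:6]>>N#CCC1(CC#N)CC(=[S:2]=[O:6])C1.C[C:9]([OH:7])=[O:5]`? The forecaster reasoned that the lone pair on S2 should attack O6 along the axis of the weak O6-O5 bond. The step drawn here, read from left to right, is an oxidation of a thiocarbonyl compound at sulfur to a sulfine (a thiocarbonyl oxide) by a peracid. Partner A is `N#CCC1(CC#N)CC(=[S:2])C1`, which bears S2, and partner B is `C[C:9](=[O:7])[O:5][OH:6]`, which bears H6, O5, O6, O7 and C9. Partner A holds its sulfur on a four-membered ring, and two cyanomethyl groups stand on the ring carbon opposite. In partner B, C9 carries a methyl group and O7, and a chain runs from C9 through O5 to O6, which bears H6. As drawn, S2-O6 forms, H6-O7 forms, O6-H6 breaks and O6-O5 breaks. In the same step O5-C9 rises to a double bond and C9-O7 drops to a single bond.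

The forecaster pictured H6 sliding from O6 to O7 as O6-O5 stretched. The leaving fragment should then emerge directly as the neutral acid. How high should such a step be? The forecaster judged the thiocarbonyl sulfur to be a soft and electron-rich nucleophile. The ring was expected to leave the approach open. The remote cyanomethyl groups should damp the nucleophilicity only slightly. The methyl group on partner B was expected to play no part. The forecaster concluded that the barrier should lie below that of a sulfide oxidation.

And the geometry? H6 was expected to stay clearly bonded to O6, with only a slight stretch. The contact from H6 to O7 should remain at a distance far longer than a finished bond. The forecaster reasoned that so small a proton shift and a still long S2-O6 bond would make the transition state early.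

Does one saddle point join the two ends? The calculation locates a structure with a single imaginary frequency of 354i cm-1, and the path has a single stage. What moves in that mode? Of the stretching of the four forming and breaking bonds in the imaginary mode, S2-O6 makes up 50%, and of the stretching of the four forming and breaking bonds in the imaginary mode, O6-O5 makes up 46%. Does the hydrogen share in it? Of the stretching of the four forming and breaking bonds in the imaginary mode, O6-H6 makes up 1%, and of the stretching of the four forming and breaking bonds in the imaginary mode, H6-O7 makes up 4%.

Now the hydrogen's position. On the bond it leaves, the calculation sets an O6-H6 distance of 0.99 Å at the reactant end of the path beside an O6-H6 distance of 1.01 Å at the transition state. The forecast of 1.02 Å for O6-H6 turned out 0.01 Å too long, which counts as a hit. On the bond it approaches, the same comparison sets an H6-O7 distance of 1.01 Å at the product end of the path beside an H6-O7 distance of 1.63 Å at the transition state. The forecast of 1.65 Å for H6-O7 turned out 0.02 Å too long, which counts as a hit. What of the heavier atoms? The optimised structure places sulfur and oxygen at an S2-O6 distance of 2.09 Å, against an S2-O6 distance of 1.53 Å at the product end of the path. The peroxide link stands at an O6-O5 distance of 1.86 Å at the transition state, against an O6-O5 distance of 1.43 Å at the reactant end of the path.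

How far has each bond come in terms of bonding itself? Here the bond orders are of Wiberg's kind, in the IAO basis and the charges are IAO charges, at B3LYP-D3(BJ)/def2-SVP. S2-O6 has made 42% of its change in bond order at the transition state, and O6-O5 has made 52% of its change in bond order. H6-O7 has made 16% of its change in bond order, and O6-H6 has made 12% of its change in bond order. The four forming and breaking bonds have made 30% of their change in bond order on average. The blind forecast that the transition state would be early holds: the transition state is early. What of the sequence? Along the path O6-O5 changes before O6-H6, and along the path H6-O7 and O6-H6 change together. Which way does charge run at that point? Partner A has given up 0.45 e of charge at the transition state, and partner B has taken up 0.45 e of charge at the transition state.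

What remains is the cost, and a convention has to come with it: unless the sentence names something else, read every energy as electronic energy at PBE0-D3(BJ)/def2-TZVP on geometries from B3LYP-D3(BJ)/def2-SVP in the gas phase and every barrier as measured from the complex of the two partners. What does it take to bring the partners into shape? The electronic distortion energy of partner A at B3LYP-D3(BJ)/def2-SVP in the gas phase, 0.4 kcal/mol, is smaller than that of partner B, 28.6 kcal/mol. Against that cost stands an electronic interaction energy of -21.5 kcal/mol between the two distorted partners at the transition state at B3LYP-D3(BJ)/def2-SVP in the gas phase. Where does the whole step end? The path closes with a reaction energy that comes to -57.9 kcal/mol between the minima at the two ends of the path, in electronic energy at PBE0-D3(BJ)/def2-TZVP//B3LYP-D3(BJ)/def2-SVP in the gas phase.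

Two heights are left to read. One of them is a 7.6 kcal/mol barrier above the separated molecules, in electronic energy at B3LYP-D3(BJ)/def2-SVP in the gas phase. The other, the one the question of height was about, is a 16.0 kcal/mol barrier above the complex of the two partners, in electronic energy at PBE0-D3(BJ)/def2-TZVP//B3LYP-D3(BJ)/def2-SVP in the gas phase. The blind forecast of 14.0 kcal/mol for the barrier in electronic energy above the complex of the two partners at PBE0-D3(BJ)/def2-TZVP//B3LYP-D3(BJ)/def2-SVP in the gas phase turned out 2.0 kcal/mol too low, which counts as a hit.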